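`Clc1ccc(/[CH:7]=[S+:8]/[O-:3])cc1.C[C:5]#[CH:1]>>C[C:5]1=[CH:1][C@H:7](c2ccc(Cl)cc2)[S:8][O:3]1`

`Clc1ccc(/[CH:7]=[S+:8]/[O-:3])cc1.c1csc([C:5]#[CH:1])c1>>Clc1ccc([C@@H:7]2[S:8][O:3][C:5](c3cccs3)=[CH:1]2)cc1`

Taken from left to right as drawn, the one reaction is a 1,3-dipolar cycloaddition of a sulfine (a thiocarbonyl oxide) to an alkyne and so is the other.

The single change between the two structures is the group on C5: the methyl member carries a methyl group there, and the 2-thienyl member carries a 2-thienyl group, joined through the ring carbon next to the thiophene sulfur. Each left-hand side holds two molecules. One is the sulfine, the same in both members: C7 bears a hydrogen and a para-chlorophenyl ring and is double-bonded to S8, with a positive formal charge on S8 and a negative one on O3. The other is a terminal alkyne, with a hydrogen on C1 and a triple bond C1-C5. Each right-hand side holds one molecule, built around a five-membered ring of C5, C1, C7, S8 and O3. The two new bonds of that ring are C7-C1 and O3-C5, and both reactions form them. C7-S8 drops to a single bond. C1-C5 drops to a double bond. The formal charges on S8 and O3 are gone. The varied group stands directly on an atom whose bonds change. On the left-hand side, that atom C5 is the alkyne carbon without hydrogen. On the right-hand side, it is the ring carbon that carries the new O3-C5 bond and the double bond to C1.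

A difference of 1.0 kcal/mol or less is too close to call; above that, the lower reaction energy is the more negative or less positive one; reactants and products keep the structures optimised at B3LYP-D3(BJ)/def2-SVP, at whichever level their energy is computed; the reaction energies compared are electronic ones, for the gas phase; for both members the reaction energy is taken between the separate, relaxed molecules of the two sides, right-hand side less left-hand side.

The methyl member's reaction energy at B3LYP/def2-SVP amounts to -56.1 kcal/mol, the 2-thienyl member's to -54.6 kcal/mol: the methyl member is lower in reaction energy by 1.5 kcal/mol.

The reaction energies at B3LYP-D3(BJ)/def2-SVP are -62.5 kcal/mol (the methyl member) and -62.2 kcal/mol (the 2-thienyl member); neither is named as the lower, since 0.3 kcal/mol is too close to call.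

On paper, the 2-thienyl member's reaction forwards and the methyl member's backwards add up to an exchange, whose energy is the 2-thienyl member's reaction energy less the methyl member's.

The methyl member's reaction energy shifts by -6.4 kcal/mol between B3LYP/def2-SVP and B3LYP-D3(BJ)/def2-SVP; the 2-thienyl member's shifts by -7.6 kcal/mol; the difference between the two changes by 1.2 kcal/mol, from +1.5 kcal/mol to +0.3 kcal/mol.

The count for this class covers 566 pairs built from 461 reactions: 0.7 kcal/mol is the median size of a difference's change, 8.4 kcal/mol that of a reaction energy's shift; in eight pairs out of ten the change is 1.3 kcal/mol or less; for the 429 pairs that can be ranked at B3LYP/def2-SVP, the ranking at B3LYP-D3(BJ)/def2-SVP is the same in 390, reversed in 1 and too close to call in 38; this pair is part of that count.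

If a further pair from the class is to be judged, estimate the difference at B3LYP-D3(BJ)/def2-SVP by the one at B3LYP/def2-SVP; eight times out of ten the two lie within 1.3 kcal/mol; the ranking is kept in 390 of 429 ranked pairs; the 0.7 kcal/mol of a difference compares with 8.4 kcal/mol for a reaction energy on its own: at least double; the accuracy of either level is not what these counts test.

This pair: a change of 1.2 kcal/mol in the difference, within the 1.3 kcal/mol that covers eight pairs in ten; and a ranking is possible at B3LYP/def2-SVP (the methyl member lower) but not at B3LYP-D3(BJ)/def2-SVP.

How often such an estimate holds was counted on some computed cases of the class; for further cases it may hold less often.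

The def2-SVP basis is too small for the bonds of oxidised sulfur. The reaction energies are better taken from ωB97M-V/def2-TZVP, which on the same geometries gives -53.5 kcal/mol for the methyl member and -53.3 kcal/mol for the 2-thienyl member.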